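`C[c:4]1[c:8]([cH:5]ccc1)-[n:3]1[c:1](=S)c2c(cc(cc2)N)n[c:7]1[CH3:2]`
`c1[c:14]([c:9](-[c:13]2[c:11]([CH3:10])cc3C(CCC(C)(C)c3[cH:16]2)(C)C)[cH:12]c(c1)-c1ccc(C(=O)O)cc1)[CH3:18]`

I start at the bond that turns: N3-C8 in `C[c:4]1[c:8]([cH:5]ccc1)-[n:3]1[c:1](=S)c2c(cc(cc2)N)n[c:7]1[CH3:2]`, compound P, and C9-C13 in `c1[c:14]([c:9](-[c:13]2[c:11]([CH3:10])cc3C(CCC(C)(C)c3[cH:16]2)(C)C)[cH:12]c(c1)-c1ccc(C(=O)O)cc1)[CH3:18]`, compound Q. Each shows the passage of two joined aromatic rings through one plane. I see what is alike first. Each axis joins two six-membered rings, and each ring has a neighbour atom on either side of the axis. Now I see what differs. In compound P the axis leaves a ring nitrogen. That ring holds a second nitrogen and is fused to a benzene ring with an amino group. The other end, C8, belongs to a benzene ring. In compound Q both ends are benzene carbons. The ring of C13 is fused to a saturated six-membered ring with paired methyl groups. The ring of C9 carries a further benzene ring with a carboxylic acid group. OrbMol v2 (a neural network potential) supplied coordinates and energies. I turn to the neighbours, the atoms that must meet. Of the four atoms beside the axis of compound P, C7 bears a methyl group, C1 bears a sulfur substituent, C4 bears a methyl group and C5 bears a hydrogen. Around C9-C13 of compound Q, C14 bears a methyl group, C12 bears a hydrogen, C11 bears a methyl group and C16 bears a hydrogen. Then I follow the motion. Going through the plane brings C7 of compound P past C5 and C1 past C4. Going through the plane brings C14 of compound Q past C16 and C12 past C11. I pair the groups up. Methyl against hydrogen comes in both molecules. Sulfur against methyl comes in compound P alone. Which molecule pays the bigger toll at the top? My bet is compound P, on account of that sulfur. Now I take the numbers. The measure is gas-phase electronic energy, from the starting form. The calculation gives a 36.0 kcal/mol barrier for compound P. A single starting conformer stands behind each barrier. I follow the rings through the turn. Before the turn the angle between the two ring planes of compound P is about 90°, at the transition state 13°, after the turn about 90°. Where C7 of compound P passes C5, H2···H5 closes to 2.33 Å at the saddle point. End minus start of compound P comes to 0.0 kcal/mol, and the two count as level. I move to the second drawing and find a 17.0 kcal/mol barrier for compound Q. Before the turn the twist about C9-C13 of compound Q is about 85°, at the saddle point 1°, after the turn about 90°. At the saddle point the dihedral angle C14-C9-C13-C11 of compound Q comes to 179°. I look at both meeting places at the top. Where C14 of compound Q passes C16, H18···H16 closes to 1.89 Å at the saddle point. Where C12 of compound Q passes C11, H12···H10 closes to 1.88 Å at the saddle. Then I check the frame of the rings. C9-C13 of compound Q reads 1.52 Å in the transition structure, against 1.49 Å before the turn and 1.49 Å after the turn. Before the turn the angle C12-C9-C13 of compound Q is 120°, at the transition state 119°, after the turn 120°. The end minus the start of compound Q comes to 0.0 kcal/mol, and the two count as level. The potential imitates ωB97M-V/def2-TZVPD. I set the two results side by side. The barrier of compound P is 19.0 kcal/mol higher than that of compound Q. My bet on compound P stands. I also recall the amino group, the saturated ring and the acid from the drawings. These molecules differ in more than the groups next to the axis. My last note concerns the route. Each molecule has one located saddle point here, and others may exist.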